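`C[Si](C)(C)[N:5]=[N+:4]=[N-:2].C/[CH:3]=[CH:8]/C=O>>C[Si](C)(C)[N:5]1[N:4]=[N:2][C@H:8](C=O)[C@H:3]1C`

`Clc1ccc([N:5]=[N+:4]=[N-:2])cc1.C/[CH:3]=[CH:8]/C=O>>C[C@@H:3]1[N:5](c2ccc(Cl)cc2)[N:4]=[N:2][C@H:8]1C=O`

The two reactions shown share their class: either one, taken from left to right as drawn, is a 1,3-dipolar cycloaddition of an azide to an alkene.

Notes to self. Both reactions start from the same alkene, `C/[CH:3]=[CH:8]/C=O`: its C3-C8 double bond carries a methyl group on C3 and an aldehyde group on C8. The other molecule on each left-hand side is an azide, a chain of three nitrogens, N5, N4 and N2, drawn with a positive formal charge on N4 and a negative one on N2. For the trimethylsilyl member that azide is `C[Si](C)(C)[N:5]=[N+:4]=[N-:2]`, for the 4-chlorophenyl member `[N-:2]=[N+:4]=[N:5]c1ccc(Cl)cc1`. The right-hand side of each is a single molecule with a five-membered ring of N5, N4, N2, C8 and C3, and it carries no formal charges. Two bonds form: N5-C3 is a new bond, and N2-C8 is a new bond. C3-C8 drops to a single bond. N5-N4 drops to a single bond.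

The one group that changes is the group on N5. In the trimethylsilyl member N5 is bonded to a silicon atom carrying three methyl groups. In the 4-chlorophenyl member N5 is bonded to a carbon of a benzene ring, with chlorine at the ring position opposite that carbon. So on each side the changed group sits directly on an atom whose bonds change: on the left-hand side on the end nitrogen of the azide, on the right-hand side on the ring nitrogen bonded to C3 and N4. The chlorine stands on no such atom and next to none.

What is compared throughout is the electronic reaction energy in the gas phase; structures are not part of the comparison: reactants and products are those optimised at B3LYP-D3(BJ)/def2-SVP for both levels; both reaction energies are defined alike: the difference between the separate, relaxed molecules of the two sides, with the left-hand side subtracted; two reaction energies within 1.0 kcal/mol of each other are too close to call; otherwise the more negative one is named as the lower.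

At M06-2X/def2-TZVP, -16.9 kcal/mol is computed as the reaction energy of the trimethylsilyl member, -23.0 kcal/mol as that of the 4-chlorophenyl member: a difference of 6.1 kcal/mol, and the 4-chlorophenyl member lies lower.

At ωB97M-V/def2-TZVP the reaction energy of the trimethylsilyl member is -20.6 kcal/mol and that of the 4-chlorophenyl member -26.5 kcal/mol; the two differ by 5.9 kcal/mol, with the 4-chlorophenyl member the lower.

Subtracting the trimethylsilyl member's reaction energy from the 4-chlorophenyl member's gives the energy of a formal exchange: the 4-chlorophenyl member's reaction forwards, the trimethylsilyl member's backwards.

As the level changes, the trimethylsilyl member's reaction energy shifts by -3.7 kcal/mol, the 4-chlorophenyl member's by -3.5 kcal/mol: the difference goes from -6.1 kcal/mol to -5.9 kcal/mol, a change of 0.2 kcal/mol.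

In this class, where 490 pairs of 505 reactions are counted, by size, reaction energies shift by 3.4 kcal/mol in the median and differences change by 0.2 kcal/mol; eight in ten differences change by no more than 0.4 kcal/mol; of 333 pairs with a lower member at M06-2X/def2-TZVP, that member is still the lower at ωB97M-V/def2-TZVP in 317, the other one in none, and the call is too close in 16; this pair is part of that count.

For a pair of the class that was not counted, the difference at ωB97M-V/def2-TZVP can be put equal to the one at M06-2X/def2-TZVP, a rule that is off by 0.4 kcal/mol or less eight times out of ten; the lower member stays the lower in 317 of 333 pairs that can be ranked; for a single reaction energy the median shift is 3.4 kcal/mol, two times the difference's 0.2 kcal/mol or more; the 0.4 kcal/mol reflects how the differences scatter, not how accurate either level is.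

This pair's own difference changes by 0.2 kcal/mol between the two settings, within the rule's 0.4 kcal/mol; the ranking is the same both times: the 4-chlorophenyl member lies lower at M06-2X/def2-TZVP and at ωB97M-V/def2-TZVP.

How often such an estimate holds was counted on some computed cases of the class; for further cases it may hold less often.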